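`C=[C:9]([C:7](C)=O)/[C:5](O)=[CH:3]\O`

A ring of four reacting atoms at the saddle point, C3, C5, C9 and C7, carries every bond change of this reaction: `C=[C:9]([C:7](C)=O)/[C:5](O)=[CH:3]\O>>C=[C:9]=[C:5](O)[CH:3](O)[C:7](C)=O`.

A class here gathers steps in which the same bonds change; in this step a carbon-carbon bond forms, a carbon-carbon bond breaks, a carbon-carbon single bond becomes a double bond and a carbon-carbon double bond becomes a single bond; its fellow members are steps that start from one molecule, from two public data sets, recomputed here. Of a structure only the changing bonds, and which of them have an atom in common, decide on membership; 10 non-hydrogen atoms is the largest member's size.

What is the reactant? It is an open-chain molecule. C9 has a double bond to a methylene end, and it carries an acetyl group through C7, which bears a methyl group and a carbonyl oxygen. A single bond joins C9 to C5. C5 bears a hydroxyl group and has a double bond to C3, and C3 bears a second hydroxyl group and one hydrogen.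

Which bonds change? At the acetyl carbon C7, C7-C9 breaks and C7-C3 forms. At C5, C5-C9 rises to a double bond and C5-C3 drops to a single bond.

What is new in the product? It is an allene: C9 has a double bond to the methylene carbon and a double bond to C5. C5 has a single bond to C3, and C3 now bears the acetyl group.

Measured from the minimum at the reactant end of the path, the two barriers share one level, B3LYP-D3(BJ)/def2-SVP in the gas phase, which also gave geometries and harmonic frequencies; in this class one molecule passes through the saddle point. Zero-point energy is what a molecule's vibrations keep at absolute zero; a barrier takes in its change from starting point to saddle point. -2.3 kcal/mol: that is the correction of this step, whose barrier is 68.5 kcal/mol in electronic energy and 66.2 kcal/mol with zero-point energy. Four in five of 812 counted steps of the class show a correction from -3.5 kcal/mol to -1.4 kcal/mol, median -2.6 kcal/mol; this step's correction lies inside that range. The rule to carry over: electronic barrier less 2.6 kcal/mol gives the barrier with zero-point energy, within 1.2 kcal/mol for at least four in five counted steps. Checked on this step itself: 65.9 kcal/mol from the rule, 66.2 kcal/mol from the calculation, a distance of 0.3 kcal/mol, inside the margin.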